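Question: for the rearrangement `C/[C:7](N[C:9](=O)[C:2]#N)=[CH:1]/N>>C[C:7]1([CH:1](N)[C:2]#N)N[C:9]1=O`, which bonds change, in what sequence, where does the transition state lie, and how high is the barrier?

Start with what the drawn reactant `C/[C:7](=[CH:1]/N)N[C:9](=O)[C:2]#N` shows. C7 carries a methyl group and the amide nitrogen, and it is joined to C1 by a double bond. C1 bears one hydrogen and an amino group. The amide nitrogen leads on to the carbonyl carbon C9, and C9 holds the cyano carbon C2. In the product `C[C:7]1([CH:1](N)[C:2]#N)N[C:9]1=O` a ring of three atoms has appeared, made of C7, the nitrogen and C9, with the carbonyl oxygen still on C9. The cyano group now sits on C1, beside the amino group. Reading the two drawings against each other, C9-C7 forms, C1-C2 forms and C9-C2 breaks, while C7-C1 drops to a single bond. The reacting atoms C9, C7, C1 and C2 make up a ring of four atoms at the transition state.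

What would one expect from these structures alone? The forecaster reasoned that the cyano group on an acyl carbon is a good leaving fragment, so that it should detach from C9 before the ring closes. It pictured the two nitrogen substituents pushing electron density toward C9 while the cyano group departs. The freed fragment was then expected to recombine with C1, so the path should run in two stages through one saddle point. The forecaster judged the small ring costly and the newly made bond to the cyano group weaker than the one given up, so the transition state should be late. For the barrier it expected a price for cleaving a carbon-carbon bond at a carbonyl group and for closing the ring.

Now walk the path from the reactant end. Two conventions are needed: barriers are counted from the minimum at the reactant end of the path; unless something else is named they are given in electronic energy, in the gas phase, at B3LYP-D3(BJ)/def2-SVP, and charges are IAO charges and bond orders are Wiberg bond orders in the IAO basis. Look at the carbonyl carbon and its two partners, the old one C2 and the new one C7, at a point near the start: 24% into the stretch of the path in which the bonds change, the electronic energy at B3LYP-D3(BJ)/def2-SVP in the gas phase stands at 57.6 kcal/mol above the minimum at the reactant end of the path; C9-C7 is 1.84 Å long (bond order 0.32), C1-C2 is 2.61 Å long (0.02), C9-C2 is 1.67 Å long (0.84).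

Where is the top? According to the calculation, the transition state comes at 57% of the stretch of the path in which the bonds change. On its position, the blind forecast that the transition state would be late does not hold: judged by how far the bond changes have come, the transition state is central. The climb to that point comes out as an 87.6 kcal/mol barrier in electronic energy above the minimum at the reactant end of the path at B3LYP-D3(BJ)/def2-SVP in the gas phase. A single-point energy on the same geometries yields an 84.8 kcal/mol barrier in electronic energy above the minimum at the reactant end of the path at ωB97M-V/def2-TZVP//B3LYP-D3(BJ)/def2-SVP in the gas phase. Regarding the height, the blind forecast of 45.0 kcal/mol for the barrier in electronic energy above the minimum at the reactant end of the path at B3LYP-D3(BJ)/def2-SVP in the gas phase came out 42.6 kcal/mol too low.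

Beyond the top, the thing to watch is the cyano carbon and its distance to C1 on one side and to C9 on the other. Close to the product end, 97% into the stretch of the path in which the bonds change, the electronic energy at B3LYP-D3(BJ)/def2-SVP in the gas phase stands at 52.8 kcal/mol above the minimum at the reactant end of the path; C9-C7 is 1.46 Å long (bond order 0.89), C1-C2 is 1.72 Å long (0.85), C9-C2 is 2.48 Å long (0.03).

Do the bonds change one by one? For the two new bonds the computed path is clear: along the path C9-C7 changes before C1-C2. As for the cleavage and the ring closure, the blind forecast that C9-C2 would change before C9-C7 along the path is one that the numbers lean against: near the start they put C9-C7 ahead, though not by enough on every measure for a firm call. The forecast that the path would run in two stages does not hold: the path has a single stage.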